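Look at what sits on the reacting atoms in the reaction as drawn: `CN(C)C(=O)[CH2:4][CH2:3][S@@:1](C)=[O:7]>>CN(C)C(=O)[CH:4]=[CH2:3].C[S:1][OH:7]`. As drawn, from left to right, this step is a sulfoxide syn elimination.

Start at the left end of the reactant. Two methyl groups sit on an amide nitrogen, that nitrogen is joined to a carbonyl carbon, and this dimethylamide group hangs on C4. What else does C4 carry? It bears H4, a second hydrogen and C3. C3 is a methylene carbon, and its other neighbour is S1. S1 carries a methyl group and O7, and the drawing gives S1 a defined configuration, so the sulfoxide group is a stereocentre as drawn. You therefore have two carbons in a row between the carbonyl carbon and the sulfur: C4 beside the carbonyl carbon, C3 beside the sulfur.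

Which atoms does the step touch? Four heavy atoms and one hydrogen: C4, C3, S1, O7 and H4. The dimethylamide group and the methyl group on S1 have no bond on the list of changes. Now go through that list. H4-C4 breaks, and H4-O7 forms. C3-S1 breaks, and that parts the sulfur group from the carbon chain. C4-C3 rises to a double bond, and S1-O7 drops to a single bond.

What comes out? Two molecules. One has the new double bond between C4 and C3, with the dimethylamide group and one hydrogen on C4 and two hydrogens on C3: `[CH2:3]=[CH:4]C(=O)N(C)C`. The other has the methyl group and O7 on S1, and the former H4 on O7: `CSO`.

On geometries from B3LYP-D3(BJ)/def2-SVP throughout: electronic energies in the gas phase, with barriers from the reactant at its lowest located minimum. 17.6 kcal/mol at B3LYP/def2-SVP, 19.0 kcal/mol at B3LYP-D3(BJ)/def2-SVP: this step's barrier moves by +1.4 kcal/mol between the two. Among the 62 steps of its class computed alike the median move is +0.7 kcal/mol; between -0.3 kcal/mol and +1.4 kcal/mol lie eight of ten: this step lies at the upper edge of that span. For a next step of this class computed alike: add the class's median to the barrier at B3LYP/def2-SVP and allow for 1.0 kcal/mol: in eight of ten or more of these steps the sum lay that near the barrier at B3LYP-D3(BJ)/def2-SVP. For this step the sum is 18.3 kcal/mol and the barrier at B3LYP-D3(BJ)/def2-SVP 19.0 kcal/mol: 0.7 kcal/mol apart, within the allowance; taken as it is, the barrier at B3LYP/def2-SVP misses that at B3LYP-D3(BJ)/def2-SVP by 1.4 kcal/mol; this step is itself among the 62 steps counted. Oxidised sulfur needs a larger basis than def2-SVP. This step's barrier is better taken from ωB97M-V/def2-TZVP, which on the same geometries gives 28.3 kcal/mol.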